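Before trusting any barrier, look at what is drawn: `C[C:3]#[N+:7][N-:4]/[CH:1]=[N:8]/C(F)F>>C[c:3]1[n:7][n:4][cH:1][n:8]1C(F)F`. A methyl group sits on C3, and C3 is triply bonded to N7. N7 carries the positive formal charge, and N4 beside it carries the negative one. N4 is bonded to C1, a carbon with one hydrogen, and C1 is doubly bonded to N8, which bears the difluoromethyl group.

The step drawn here, read from left to right, is a ring closure of an N-imidoyl nitrile imine to a 4H-1,2,4-triazole.

C3-N8 forms, joining the carbon with the methyl group to the nitrogen with the difluoromethyl group. The product has a five-membered ring and carries no formal charges.

How high is the saddle point on the way to that ring? And when somebody quotes "the barrier", what exactly has been quoted: which kind of energy, and counted from where? A figure means nothing until its terms are stated. Here they are these: unless something else is named, an energy here is an electronic energy at ωB97M-V/def2-TZVP on geometries from B3LYP-D3(BJ)/def2-SVP in the gas phase, and a barrier is counted from the reactant at its lowest located minimum. The calculation places the saddle point at a 4.8 kcal/mol barrier in electronic energy above the reactant at its lowest located minimum at ωB97M-V/def2-TZVP//B3LYP-D3(BJ)/def2-SVP in the gas phase.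

Is a bare electronic figure enough? A sceptic asks next about vibration. Zero-point energy is the energy of vibration that a molecule keeps even in its lowest vibrational state. With that term included, the saddle point comes to a 4.2 kcal/mol barrier in electronic energy with zero-point energy above the reactant at its lowest located minimum at ωB97M-V/def2-TZVP//B3LYP-D3(BJ)/def2-SVP in the gas phase.

What about enthalpy? The calculation yields a 3.6 kcal/mol barrier in enthalpy above the reactant at its lowest located minimum at ωB97M-V/def2-TZVP//B3LYP-D3(BJ)/def2-SVP in the gas phase. The same question can be put to the geometry calculation itself: going from electronic energy to enthalpy at B3LYP-D3(BJ)/def2-SVP in the gas phase lowers the barrier, counted from the reactant at its lowest located minimum, by 1.2 kcal/mol.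

Free energy is the next kind to examine, and it has to be specified with care. Treated harmonically, the step has a 5.2 kcal/mol barrier in free energy (harmonic, 1 atm) above the reactant at its lowest located minimum at ωB97M-V/def2-TZVP//B3LYP-D3(BJ)/def2-SVP in the gas phase. Does the treatment of the low modes matter? Handled the other way, they give a 4.8 kcal/mol barrier in free energy (low modes after Grimme, 1 atm) above the reactant at its lowest located minimum at ωB97M-V/def2-TZVP//B3LYP-D3(BJ)/def2-SVP in the gas phase. The standard state still has to be named. Changing it, the harmonic treatment gives a 5.2 kcal/mol barrier in free energy (harmonic, 1 M) above the reactant at its lowest located minimum at ωB97M-V/def2-TZVP//B3LYP-D3(BJ)/def2-SVP in the gas phase. The matching figure with the other treatment of the low modes is a 4.8 kcal/mol barrier in free energy (low modes after Grimme, 1 M) above the reactant at its lowest located minimum at ωB97M-V/def2-TZVP//B3LYP-D3(BJ)/def2-SVP in the gas phase.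

One question remains: where does the count begin? This step starts from one molecule. All the figures so far start from the reactant at its lowest located minimum. The minimum at the reactant end of the path is a starting point of its own, and from there the calculation has a 4.8 kcal/mol barrier in electronic energy above the minimum at the reactant end of the path at ωB97M-V/def2-TZVP//B3LYP-D3(BJ)/def2-SVP in the gas phase.

Where does the step lead? The ring closure has a reaction energy in electronic energy between the minima at the two ends of the path at ωB97M-V/def2-TZVP//B3LYP-D3(BJ)/def2-SVP in the gas phase that comes to -51.4 kcal/mol. It also has a reaction energy in electronic energy between the minima at the two ends of the path at B3LYP-D3(BJ)/def2-SVP in the gas phase that comes to -45.0 kcal/mol.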